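`CC[C:7]#[N+:9][CH2-:5].C[C:3](C)=[CH:4]C(F)(F)F`

What number is the barrier of the step below, when one saddle point can be quoted in several ways? The answer starts from the structures. In the first partner, C7 carries an ethyl group and is triply bonded to N9, which bears a formal positive charge; N9 is bonded to the methylene end C5, which bears a formal negative charge. In the second partner, C3 carries two methyl groups and is doubly bonded to C4, which carries one hydrogen and the trifluoromethyl group. The reaction as drawn is `CC[C:7]#[N+:9][CH2-:5].C[C:3](C)=[CH:4]C(F)(F)F>>CC[C:7]1=[N:9][CH2:5][C@@H:4](C(F)(F)F)[C:3]1(C)C`. As drawn, from left to right, this step is a 1,3-dipolar cycloaddition of a nitrile ylide to an alkene. Two bonds form, C7-C3 and C5-C4, while C3-C4 drops to a single bond and C7-N9 drops to a double bond. The product holds a five-membered ring.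

How high is the barrier? In which kind of energy is it quoted, and from which zero is it counted? The answer needs a convention: what follows is electronic energy at ωB97M-V/def2-TZVP on geometries from B3LYP-D3(BJ)/def2-SVP in the gas phase, with each barrier counted from the separated molecules, wherever nothing else is named. On that footing the calculation finds a 3.6 kcal/mol barrier at ωB97M-V/def2-TZVP//B3LYP-D3(BJ)/def2-SVP in the gas phase, in electronic energy, above the separated molecules. Zero-point energy comes in next, and the step stands at a 4.8 kcal/mol barrier at ωB97M-V/def2-TZVP//B3LYP-D3(BJ)/def2-SVP in the gas phase, in electronic energy with zero-point energy, above the separated molecules. The enthalpy of activation is the heat content of the transition state minus that of the starting point, with vibrational and thermal terms included. For this kind of energy the step has a 4.3 kcal/mol barrier at ωB97M-V/def2-TZVP//B3LYP-D3(BJ)/def2-SVP in the gas phase, in enthalpy, above the separated molecules. Free energy with harmonic modes brings a 17.9 kcal/mol barrier at ωB97M-V/def2-TZVP//B3LYP-D3(BJ)/def2-SVP in the gas phase, in free energy (harmonic, 1 atm), above the separated molecules. A separate treatment of the low modes brings an 18.5 kcal/mol barrier at ωB97M-V/def2-TZVP//B3LYP-D3(BJ)/def2-SVP in the gas phase, in free energy (low modes after Grimme, 1 atm), above the separated molecules. The change of standard state then gives a 16.0 kcal/mol barrier at ωB97M-V/def2-TZVP//B3LYP-D3(BJ)/def2-SVP in the gas phase, in free energy (harmonic, 1 M), above the separated molecules. With both changes in place, the step has a 16.6 kcal/mol barrier at ωB97M-V/def2-TZVP//B3LYP-D3(BJ)/def2-SVP in the gas phase, in free energy (low modes after Grimme, 1 M), above the separated molecules.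

All of these count from the separated molecules. The minimum at the reactant end of the path is the complex of the two partners, and it serves as a second zero. The calculation returns a 9.3 kcal/mol barrier at ωB97M-V/def2-TZVP//B3LYP-D3(BJ)/def2-SVP in the gas phase, in electronic energy, above the complex of the two partners. The free energy from the same zero comes to an 11.4 kcal/mol barrier at ωB97M-V/def2-TZVP//B3LYP-D3(BJ)/def2-SVP in the gas phase, in free energy (low modes after Grimme, 1 M), above the complex of the two partners. How far apart do the two zeros lie? Counted from the complex of the two partners the barrier in electronic energy at B3LYP-D3(BJ)/def2-SVP in the gas phase is 7.8 kcal/mol higher than counted from the separated molecules. One caution: in a basis of this size each partner borrows the other's basis functions once the two are close, which lowers the complex and the transition state by a few kcal/mol against the separated molecules (basis-set superposition).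

Where does the step lead? The step shows a reaction energy of -72.1 kcal/mol at ωB97M-V/def2-TZVP//B3LYP-D3(BJ)/def2-SVP in the gas phase, in electronic energy, between the minima at the two ends of the path. The step also shows a reaction energy of -63.4 kcal/mol at B3LYP-D3(BJ)/def2-SVP in the gas phase, in electronic energy, between the minima at the two ends of the path.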